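`c1ccc(O[C:2]2=[CH:3][C:7](=[O:4])[C:10](=[O:6])[O:5]2)cc1>>c1ccc(O[C:2]([CH:3]=[C:7]=[O:4])=[O:5])cc1.[C-:10]#[O+:6]`

`FC(F)[C:2]1=[CH:3][C:7](=[O:4])[C:10](=[O:6])[O:5]1>>FC(F)[C:2]([CH:3]=[C:7]=[O:4])=[O:5].[C-:10]#[O+:6]`

The pair shown is made of two reactions of a single class: each time, from left to right as drawn, a loss of carbon monoxide from a furan-2,3-dione to an alpha-oxoketene.

The single change between the two structures is the group on C2: a phenoxy group in the phenoxy member, a difluoromethyl group in the difluoromethyl member. On the left-hand side of each reaction stands one molecule with a five-membered ring. This ring runs from C2 through C3, C7 and C10 to O5 and closes on C2, with a double bond between C2 and C3 and with O4 on C7 and O6 on C10 as carbonyl oxygens. On the right-hand side stand two molecules: an open chain, in which C2 carries O5 and is joined through C3 to the ketene carbon C7 with its O4, and carbon monoxide, made of C10 and O6. In both members O5-C10 and C10-C7 break, and the ring is gone. O5-C2 rises to a double bond, C7-C3 rises to a double bond, C10-O6 rises to a triple bond, and C3-C2 drops to a single bond. The phenoxy group is bonded to C2 through its oxygen, the difluoromethyl group through its carbon. On both sides the group stands on C2, an atom whose bonds change. On the left-hand side C2 is next to O5, an end of O5-C10, and C3 separates C2 from C7, an end of C10-C7.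

Right-hand side less left-hand side, taken between the separate, relaxed molecules of the two sides: that is either member's reaction energy; the four reaction energies are electronic energies, computed at B3LYP-D3(BJ)/def2-SVP; lower means further towards the negative; at 1.0 kcal/mol or less apart, two reaction energies are too close to call; structures are not part of the comparison: reactants and products are the gas-phase ones in both media. The phenoxy member has a reaction energy of 9.8 kcal/mol in the gas phase, the difluoromethyl member one of 16.5 kcal/mol; the two differ by 6.7 kcal/mol, with the phenoxy member the lower. For the reaction energy in a conductor-like polarizable continuum model of toluene the calculation returns 11.2 kcal/mol for the phenoxy member and 17.3 kcal/mol for the difluoromethyl member; the phenoxy member's reaction energy is the lower of the two, by 6.1 kcal/mol. On paper, the difluoromethyl member's reaction forwards and the phenoxy member's backwards add up to an exchange, whose energy is the difluoromethyl member's reaction energy less the phenoxy member's. Putting the conductor-like model of toluene in place of the gas phase shifts the phenoxy member's reaction energy by +1.4 kcal/mol and the difluoromethyl member's by +0.8 kcal/mol; with its sign, the difference is +6.7 kcal/mol before and +6.1 kcal/mol after the change, 0.6 kcal/mol apart. For this class the count runs over 387 pairs, which draw on 281 reactions: the median sizes are 1.0 kcal/mol for the shift of a reaction energy and 0.2 kcal/mol for the change of a difference; in eight pairs out of ten the change stays at 0.5 kcal/mol or less; 227 pairs can be ranked in the gas phase, and in the conductor-like model of toluene the ranking is unchanged in 221, reversed in none and lost, as too close, in 6; this pair was itself counted for the class. On a further pair from this class, estimate the difference in the conductor-like model of toluene by the one in the gas phase; eight times out of ten the two lie within 0.5 kcal/mol; the ranking is kept in 221 of 227 ranked pairs; one reaction energy alone shifts by 1.0 kcal/mol in the median, at least double the 0.2 kcal/mol of a difference; agreement between the two settings is counted; the accuracy of the continuum model is a separate matter. Carried over unchanged, this pair's difference would be off by 0.6 kcal/mol, outside the 0.5 kcal/mol allowed; and the phenoxy member keeps the lower reaction energy from the gas phase to the conductor-like model of toluene.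

How often such an estimate holds was counted on some computed cases of the class; for further cases it may hold less often.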